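`CO[C:1]1=[CH:7][C@@H:3](Cc2ccccc2)[C:6]1=O`

The starting material is a four-membered ring, and a chemist looks first at what hangs on it. A methoxy group sits on C1, a benzyl group sits on C3, C6 carries the carbonyl oxygen, and C7 carries one hydrogen. The step as drawn is `CO[C:1]1=[CH:7][C@@H:3](Cc2ccccc2)[C:6]1=O>>CO[C:1](/[CH:7]=[CH:3]/Cc1ccccc1)=[C:6]=O`. As drawn, from left to right, this step is an electrocyclic ring opening of a cyclobutenone to a vinylketene. C6-C3 breaks, C7-C3 rises to a double bond, C1-C7 drops to a single bond, and C6-C1 rises to a double bond.

The forecaster reasoned that the methoxy group on C1 would ease the opening by stabilising the partly delocalised transition state. That group should bring the barrier somewhat under that of a bare cyclobutenone. The benzyl group on C3 was thought to lower it only modestly. The forecaster argued that opening the ring should release energy, but that the less stable ketene would offset the gain. The forecaster judged that the methoxy-bearing ketene carbon and the conjugated alkene would tilt the balance toward the open form. It still expected the open form to lie uphill of the ring.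

Barriers are counted from the reactant at its lowest located minimum; unless something else is named they are given in electronic energy, in the gas phase, at ωB97M-V/def2-TZVP//B3LYP-D3(BJ)/def2-SVP. The ring opening faces a barrier in electronic energy above the reactant at its lowest located minimum at ωB97M-V/def2-TZVP//B3LYP-D3(BJ)/def2-SVP in the gas phase that comes to 33.7 kcal/mol. The blind forecast of 29.0 kcal/mol for the barrier in electronic energy above the reactant at its lowest located minimum at ωB97M-V/def2-TZVP//B3LYP-D3(BJ)/def2-SVP in the gas phase lies 4.7 kcal/mol under the calculated value.

That is the bare electronic energy, and a practical chemist will want the other kinds of energy beside it. Zero-point energy is the vibrational energy that a molecule keeps even at absolute zero. Counting it, the opening costs a barrier in electronic energy with zero-point energy above the reactant at its lowest located minimum at ωB97M-V/def2-TZVP//B3LYP-D3(BJ)/def2-SVP in the gas phase that comes to 31.6 kcal/mol. The next kind of energy, enthalpy, brings a barrier in enthalpy above the reactant at its lowest located minimum at ωB97M-V/def2-TZVP//B3LYP-D3(BJ)/def2-SVP in the gas phase that comes to 31.8 kcal/mol. For free energy, the calculation has a barrier in free energy (harmonic, 1 atm) above the reactant at its lowest located minimum at ωB97M-V/def2-TZVP//B3LYP-D3(BJ)/def2-SVP in the gas phase that comes to 31.2 kcal/mol. Treating the low modes separately, the step shows a barrier in free energy (low modes after Grimme, 1 atm) above the reactant at its lowest located minimum at ωB97M-V/def2-TZVP//B3LYP-D3(BJ)/def2-SVP in the gas phase that comes to 31.4 kcal/mol. The standard state comes next, where the harmonic treatment has a barrier in free energy (harmonic, 1 M) above the reactant at its lowest located minimum at ωB97M-V/def2-TZVP//B3LYP-D3(BJ)/def2-SVP in the gas phase that comes to 31.2 kcal/mol. Beside it stands the low-mode treatment, with a barrier in free energy (low modes after Grimme, 1 M) above the reactant at its lowest located minimum at ωB97M-V/def2-TZVP//B3LYP-D3(BJ)/def2-SVP in the gas phase that comes to 31.4 kcal/mol.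

From where is this climb counted? So far the count has started at the reactant in its lowest minimum. The minimum at the reactant end of the path is a starting point of its own. From there the opening shows a barrier in electronic energy above the minimum at the reactant end of the path at ωB97M-V/def2-TZVP//B3LYP-D3(BJ)/def2-SVP in the gas phase that comes to 33.7 kcal/mol.

The step leads to the vinylketene `COC(=C=O)/C=C/Cc1ccccc1`. The path ends with a reaction energy of 13.3 kcal/mol in electronic energy between the minima at the two ends of the path at ωB97M-V/def2-TZVP//B3LYP-D3(BJ)/def2-SVP in the gas phase. A second count shows a reaction energy of 13.0 kcal/mol in electronic energy between the separate, relaxed molecules of the two sides at ωB97M-V/def2-TZVP//B3LYP-D3(BJ)/def2-SVP in the gas phase. A third count shows a reaction energy of 11.5 kcal/mol in electronic energy between the minima at the two ends of the path at B3LYP-D3(BJ)/def2-SVP in the gas phase. The blind forecast of 3.0 kcal/mol for the reaction energy in electronic energy between the separate, relaxed molecules of the two sides at ωB97M-V/def2-TZVP//B3LYP-D3(BJ)/def2-SVP in the gas phase lies 10.0 kcal/mol under the calculated value.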